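`[H]/N=[C:7](/N(C)N)[C:5](=[O:3])[NH:4]O`

Three bonds carry this step: N4-C7 forms, C5-C7 breaks and N4-C5 breaks. In the reactant `[H]/N=[C:7](/N(C)N)[C:5](=[O:3])[NH:4]O` the carbonyl carbon C5 stands between the amidine carbon C7 and the hydroxylamine nitrogen N4, and it bears the oxygen O3. When both single bonds at C5 are given up, C5 and O3 depart as carbon monoxide, `[O+:3]#[C-:5]`, and N4 is joined directly to C7 in `[H]/N=[C:7](/N(C)N)[NH:4]O`. The remaining groups on C7, the imine nitrogen and the methylhydrazine unit, appear unchanged on both sides of the equation, as does the hydroxyl group on N4. At the saddle point the atoms N4, C5 and C7 make up a three-membered ring, while O3 hangs on C5 outside that ring.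

The saddle point and the minima on both sides of it were optimised at B3LYP-D3(BJ)/def2-SVP in the gas phase; each further level is a single point on those geometries. How high is the barrier for pushing a carbonyl carbon out from between its two neighbours? What does the reaction energy come to? How does each number depend on the level that is named with it?

For the energies one convention is needed: what follows is electronic energy at B3LYP-D3(BJ)/def2-SVP in the gas phase wherever nothing else is named, with each barrier counted from the minimum at the reactant end of the path. At the geometry's own level the extrusion meets an 80.9 kcal/mol barrier in electronic energy above the minimum at the reactant end of the path at B3LYP-D3(BJ)/def2-SVP in the gas phase. The two ends of the path are separated by a reaction energy in electronic energy between the minima at the two ends of the path at B3LYP-D3(BJ)/def2-SVP in the gas phase that comes to 18.7 kcal/mol.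

The nearest relative by name is the same level with its dispersion term removed. There the step has an 82.2 kcal/mol barrier in electronic energy above the minimum at the reactant end of the path at B3LYP/def2-SVP//B3LYP-D3(BJ)/def2-SVP in the gas phase, and at B3LYP-D3(BJ)/def2-SVP, in electronic energy, the D3(BJ) dispersion term lowers the barrier, counted from the minimum at the reactant end of the path, by 1.2 kcal/mol. Its companion is a reaction energy in electronic energy between the minima at the two ends of the path at B3LYP/def2-SVP//B3LYP-D3(BJ)/def2-SVP in the gas phase that comes to 18.1 kcal/mol.

Next come the two single-point levels of the other basis set. The first of them yields an 82.7 kcal/mol barrier in electronic energy above the minimum at the reactant end of the path at M06-2X/def2-TZVP//B3LYP-D3(BJ)/def2-SVP in the gas phase. Against the geometry's own level, in electronic energy in the gas phase, the change from B3LYP-D3(BJ)/def2-SVP to M06-2X/def2-TZVP//B3LYP-D3(BJ)/def2-SVP raises the barrier, counted from the minimum at the reactant end of the path, by 1.8 kcal/mol. For the products it returns a reaction energy in electronic energy between the minima at the two ends of the path at M06-2X/def2-TZVP//B3LYP-D3(BJ)/def2-SVP in the gas phase that comes to 12.2 kcal/mol.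

The second of them assigns to the saddle point an 82.4 kcal/mol barrier in electronic energy above the minimum at the reactant end of the path at ωB97M-V/def2-TZVP//B3LYP-D3(BJ)/def2-SVP in the gas phase. Beside this stands a reaction energy in electronic energy between the minima at the two ends of the path at ωB97M-V/def2-TZVP//B3LYP-D3(BJ)/def2-SVP in the gas phase that comes to 11.7 kcal/mol. As for the shift, in electronic energy in the gas phase, the change from B3LYP-D3(BJ)/def2-SVP to ωB97M-V/def2-TZVP//B3LYP-D3(BJ)/def2-SVP raises the barrier, counted from the minimum at the reactant end of the path, by 1.4 kcal/mol.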